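`C/[CH:4]=[CH:9]\[CH:1]=[CH2:7].O=[N+]([O-])[CH:2]=[CH2:6]`

One group separates the two reactions: the alkene partner carries a nitro group on C2 in `[CH2:6]=[CH:2][N+](=O)[O-]` and a formyl group on C2 in `C=CC=O`, while the diene `C=C/C=C\C` is shared by both. The nitro member runs as `C/[CH:4]=[CH:9]\[CH:1]=[CH2:7].O=[N+]([O-])[CH:2]=[CH2:6]>>C[C@H:4]1[CH:9]=[CH:1][CH2:7][C@H:2]([N+](=O)[O-])[CH2:6]1`, the formyl member as `C/[CH:4]=[CH:9]\[CH:1]=[CH2:7].O=C[CH:2]=[CH2:6]>>C[C@@H:4]1[CH:9]=[CH:1][CH2:7][C@@H:2](C=O)[CH2:6]1`. C2 is itself a reacting atom: it gains a bond to C7, and its neighbour C6, the methylene end of the alkene, gains a bond to C4. The exchanged group stands directly on an atom that gains a bond. Two bonds form, C7-C2 and C4-C6, and a six-membered ring closes. Within the diene, C1-C9 rises to a double bond, while C7-C1 drops to a single bond and C9-C4 drops to a single bond; C2-C6 drops to a single bond as well.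

What does the exchange on C2 do to the barrier? Which of the two new bonds has come further at the transition state, and is the answer the same for both groups? What charge sits on C2, the atom that bears the group? How evenly do the bonds change, and where does the step end?

Throughout, energies are given in electronic energy at ωB97M-V/def2-TZVP//B3LYP-D3(BJ)/def2-SVP in the gas phase, unless something else is named, and a barrier is counted from the separated molecules. In the calculation, going from the formyl member to the nitro member lowers the barrier in electronic energy above the separated molecules at ωB97M-V/def2-TZVP//B3LYP-D3(BJ)/def2-SVP in the gas phase by 1.2 kcal/mol, from 21.6 kcal/mol to 20.4 kcal/mol.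

The transition states come next, and here by bond order is meant the Wiberg bond order in the IAO basis, by charge the IAO charge, at B3LYP-D3(BJ)/def2-SVP. In each member the reacting atoms form a ring of six atoms; the nitro member's transition state is endo, the formyl member's endo and s-cis. The transition state is early in both members. The two members are about the same in the mean share of their change in bond order that the two forming bonds have made, the charge on C7 and the charge on C4, all at the transition state.

The bond that ends on the substituted atom is C7-C2, and its partner is C4-C6. Which of these two has come further? C4-C6 is further along than C7-C2 at the transition state of the nitro member, and at the transition state of the formyl member, C7-C2 is less advanced than C4-C6.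

The atom carrying the exchanged group comes next: the charge on C2 at the transition state of the nitro member, -0.12 e, is more positive than that at the transition state of the formyl member, -0.20 e. For the neighbouring methylene end, the calculation has C6 with a charge of -0.26 e at the transition state of the nitro member beside C6 with a charge of -0.24 e at the transition state of the formyl member.

How evenly do the two new bonds develop? The synchronicity at the transition state of the nitro member, 0.76, is larger than that at the transition state of the formyl member, 0.67.

The step ends in the six-membered rings `C[C@H]1C=CC[C@H]([N+](=O)[O-])C1` and `C[C@@H]1C=CC[C@@H](C=O)C1`, and for these the reaction energy in electronic energy between the separate, relaxed molecules of the two sides at ωB97M-V/def2-TZVP//B3LYP-D3(BJ)/def2-SVP in the gas phase for the nitro member, -50.5 kcal/mol, is lower than that for the formyl member, -45.0 kcal/mol.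

The last comparison takes the barriers from the geometry optimisation, where the barrier in electronic energy above the separated molecules at B3LYP-D3(BJ)/def2-SVP in the gas phase for the formyl member, 14.8 kcal/mol, is higher than that for the nitro member, 13.3 kcal/mol.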